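How much does the barrier of this loss of carbon dioxide depend on the calculation, and what do I allow for on a next step like it?

Start with what the drawing offers. In `C[C@@H:5]1[O:1][C:4](=O)[CH2:6][CH:9]=[C:8]1C1CC1`, C5 carries a methyl group and a hydrogen and is the one stereocentre of the ring, while its neighbour C8 carries a cyclopropyl group. The products are `C/[CH:5]=[C:8](/C1CC1)[CH:9]=[CH2:6]` and `O=C=O`. The step drawn here, read from left to right, is a retro-hetero-Diels-Alder loss of carbon dioxide from a 3,6-dihydro-2-pyranone to a diene.

Now take the ring of the reactant atom by atom. It has six members: O1, C4, C6, C9, C8 and C5, with C5 bonded back to O1. C4 is the carbonyl carbon, with its exocyclic oxygen, and stands between the ring oxygen O1 and the methylene carbon C6. C9 bears one hydrogen and is joined to C8 by the one carbon-carbon double bond of the ring. Neither the cyclopropyl ring nor the methyl group has a bond that changes.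

Two bonds break: C6-C4 and C5-O1. The ring is cut at two places, and the fragment holding C4, O1 and the carbonyl oxygen leaves as carbon dioxide, where O1-C4 rises to a double bond. The four carbons C5, C8, C9 and C6 stay in a chain. C8-C5 rises to a double bond, C6-C9 rises to a double bond, and C9-C8 drops to a single bond. C6 ends as a terminal methylene, C5 bears its methyl group and one hydrogen and is no longer a stereocentre, and C8 bears the cyclopropyl group on an inner carbon of the diene.

Barriers from the reactant at its lowest located minimum, in electronic energy, in the gas phase, on geometries optimised at B3LYP-D3(BJ)/def2-SVP.

This step's barrier is 52.4 kcal/mol at M06-2X/def2-TZVP and 51.5 kcal/mol at ωB97M-V/def2-TZVP: it moves by -0.9 kcal/mol. The 476 steps of its class computed alike show -1.4 kcal/mol in the median for that change, eight of ten between -1.8 kcal/mol and -0.9 kcal/mol: this step lies at the upper edge of that span. The barrier at M06-2X/def2-TZVP with the class's median added came within 0.5 kcal/mol of the barrier at ωB97M-V/def2-TZVP in eight of ten or more of these steps: allow for as much on a next step of the class. This step's own sum, 51.0 kcal/mol, misses its barrier at ωB97M-V/def2-TZVP by 0.5 kcal/mol: within the allowance.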